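`C[CH:6]=[N+:4]=[N-:1].CC[C:7](C)=[CH2:9]`

Bonds to be made and broken: C6-C7 forms and N1-C9 forms, and nothing in the drawn structures breaks outright. The partners are `C[CH:6]=[N+:4]=[N-:1]` and `CC[C:7](C)=[CH2:9]`. In the diazo compound C6 is the carbon end and carries a methyl group; N4 is the middle nitrogen with the formal positive charge; N1 is the terminal nitrogen with the formal negative charge. In the alkene C7 carries a methyl and an ethyl group, and C9 is the methylene end. C6-N4 drops to a single bond, and C7-C9 drops to a single bond. The product `CC[C@@:7]1(C)[C@@H:6](C)[N:4]=[N:1][CH2:9]1` is a five-membered ring with two adjacent stereocentres. At the saddle point the reacting atoms C6, N4, N1, C9 and C7 form a ring of five atoms.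

The saddle point and the minima on both sides were optimised at B3LYP-D3(BJ)/def2-SVP; every other level below is a single point on those geometries. What I want to remember is this: how high is the barrier, and how does the number differ once the level is swapped? Convention for these notes: energies are given in electronic energy at B3LYP-D3(BJ)/def2-SVP in the gas phase, unless something else is named, and a barrier is counted from the separated molecules.

Shifts come before the absolute values, taking the levels by name. With the same basis set, going from B3LYP-D3(BJ)/def2-SVP to B3LYP/def2-SVP//B3LYP-D3(BJ)/def2-SVP, in electronic energy in the gas phase, raises the barrier, counted from the separated molecules, by 8.2 kcal/mol. Next in line, going from B3LYP-D3(BJ)/def2-SVP to M06-2X/def2-TZVP//B3LYP-D3(BJ)/def2-SVP, in electronic energy in the gas phase, raises the barrier, counted from the separated molecules, by 5.3 kcal/mol. Then come two levels that share a name apart from the basis set. For one of them, going from B3LYP-D3(BJ)/def2-SVP to PBE0-D3(BJ)/def2-SVP//B3LYP-D3(BJ)/def2-SVP, in electronic energy in the gas phase, moves the barrier, counted from the separated molecules, by 0.3 kcal/mol, which counts as about the same. For the other, going from B3LYP-D3(BJ)/def2-SVP to PBE0-D3(BJ)/def2-TZVP//B3LYP-D3(BJ)/def2-SVP, in electronic energy in the gas phase, raises the barrier, counted from the separated molecules, by 1.6 kcal/mol. To finish the set, going from B3LYP-D3(BJ)/def2-SVP to ωB97X-D/6-311+G(d,p)//B3LYP-D3(BJ)/def2-SVP, in electronic energy in the gas phase, raises the barrier, counted from the separated molecules, by 3.1 kcal/mol.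

Now the barriers themselves, in one line to copy from: the barrier in electronic energy above the separated molecules in the gas phase, always with the saddle point and the minima on both sides as optimised at B3LYP-D3(BJ)/def2-SVP, comes to 14.6 kcal/mol at B3LYP-D3(BJ)/def2-SVP, 22.9 kcal/mol at B3LYP/def2-SVP, 19.9 kcal/mol at M06-2X/def2-TZVP, 14.3 kcal/mol at PBE0-D3(BJ)/def2-SVP, 16.2 kcal/mol at PBE0-D3(BJ)/def2-TZVP and 17.7 kcal/mol at ωB97X-D/6-311+G(d,p).

What does the cycloaddition give back? At the geometry's own level the calculation finds a reaction energy of -31.6 kcal/mol in electronic energy between the separate, relaxed molecules of the two sides at B3LYP-D3(BJ)/def2-SVP in the gas phase. The single point next to it yields a reaction energy of -23.4 kcal/mol in electronic energy between the separate, relaxed molecules of the two sides at B3LYP/def2-SVP//B3LYP-D3(BJ)/def2-SVP in the gas phase. Then I have a reaction energy of -34.4 kcal/mol in electronic energy between the separate, relaxed molecules of the two sides at M06-2X/def2-TZVP//B3LYP-D3(BJ)/def2-SVP in the gas phase. The two related levels come out as a reaction energy of -39.6 kcal/mol in electronic energy between the separate, relaxed molecules of the two sides at PBE0-D3(BJ)/def2-SVP//B3LYP-D3(BJ)/def2-SVP in the gas phase and a reaction energy of -37.1 kcal/mol in electronic energy between the separate, relaxed molecules of the two sides at PBE0-D3(BJ)/def2-TZVP//B3LYP-D3(BJ)/def2-SVP in the gas phase. The remaining entry is a reaction energy of -38.6 kcal/mol in electronic energy between the separate, relaxed molecules of the two sides at ωB97X-D/6-311+G(d,p)//B3LYP-D3(BJ)/def2-SVP in the gas phase.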